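`COC[N:5]=[N+:9]=[N-:1].CC(=O)c1ccc([C:2]#[CH:6])cc1`

Start with a ring of five atoms: N5, N9 and N1 from the azide chain, C2 and C6 from the triple bond. That ring is what you will watch today. Here is the reaction as drawn: `COC[N:5]=[N+:9]=[N-:1].CC(=O)c1ccc([C:2]#[CH:6])cc1>>COC[n:5]1[n:9][n:1][cH:6][c:2]1-c1ccc(C(C)=O)cc1`.

Read the left side with me. In the azide, N5 carries the methoxymethyl group and is bonded to N9, the central nitrogen with the formal positive charge, and N9 is bonded to N1, the terminal nitrogen with the formal negative charge. In the alkyne, C2 carries the benzene ring with its acetyl group, para to the triple bond, and C6 carries the one hydrogen. The step drawn here, read from left to right, is a 1,3-dipolar cycloaddition of an azide to an alkyne.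

Now the right side. Two bonds form, N5-C2 and N1-C6. So the carbon with the aryl group ends up joined to the nitrogen with the methoxymethyl group, and the carbon with the hydrogen ends up joined to the nitrogen that was terminal. The atoms N5, N9, N1, C6 and C2 now stand in one ring, and you can walk round it in your head: N5 to N9, N9 to N1, N1 to C6, C6 to C2, C2 back to N5.

Before we walk along the path, let us fix the terms: unless something else is named, barriers are counted from the complex of the two partners and given in electronic energy, in the gas phase, at B3LYP-D3(BJ)/def2-SVP. For the bonds, bond orders are Wiberg bond orders in the IAO basis and charges are IAO charges. The path runs in one stage.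

Now keep your eye on the gaps N5-C2 and N1-C6. The point at 24% of the stretch of the path in which the bonds change has an electronic energy at B3LYP-D3(BJ)/def2-SVP in the gas phase of 18.1 kcal/mol above the complex of the two partners, with 2.29 Å for N5-C2 (bond order 0.19), 2.19 Å for N1-C6 (0.25).

Where does the transition state lie? The transition state lies at 30% of the stretch of the path in which the bonds change.

And how far have the two forming bonds come there? The two forming bonds have made 22% of their change in bond order at the transition state, on average: by that measure (under 40% early, over 60% late) it is early; where it lies on the way, in per cent of the stretch, is another measure.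

How high does it stand? The calculation gives an 18.5 kcal/mol barrier in electronic energy above the complex of the two partners at B3LYP-D3(BJ)/def2-SVP in the gas phase. Beside it stands a 22.7 kcal/mol barrier in electronic energy above the complex of the two partners at ωB97M-V/def2-TZVP//B3LYP-D3(BJ)/def2-SVP in the gas phase.

Now turn to the same atoms again, N5 with C2 and N1 with C6. The point at 98% of the stretch of the path in which the bonds change has an electronic energy at B3LYP-D3(BJ)/def2-SVP in the gas phase of 50.6 kcal/mol below the complex of the two partners, with 1.49 Å for N5-C2 (bond order 1.12), 1.39 Å for N1-C6 (1.28). At 98% of that stretch the path is not yet at its end: the energy there lies 13.8 kcal/mol above the minimum at the product end of the path. For the step as drawn, the calculation finds a reaction energy of -64.4 kcal/mol in electronic energy between the minima at the two ends of the path at B3LYP-D3(BJ)/def2-SVP in the gas phase.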